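`C[C:6]#[N+:1][S-:8].C[C:9](C)=[CH:4]c1ccoc1`

Two new bonds have to be made, C6-C9 and S8-C4, and the reaction as drawn is `C[C:6]#[N+:1][S-:8].C[C:9](C)=[CH:4]c1ccoc1>>C[C:6]1=[N:1][S:8][C@H:4](c2ccoc2)[C:9]1(C)C`. No bond breaks outright: C9-C4 drops to a single bond, and C6-N1 goes from the triple bond drawn on the left to the double bond drawn on the right. As drawn, from left to right, this step is a 1,3-dipolar cycloaddition of a nitrile sulfide to an alkene.

Read the drawing as you would read any substrate. The left-hand partner is a short chain: a methyl group sits on C6, C6 is tied to N1 by the triple bond, and N1 carries S8. The formal plus charge is on N1 and the formal minus on S8. The alkene is just as easy to read: C9 carries two methyl groups, and C4 carries one hydrogen and a furan ring. No bond of the furan ring is among those that change. The ends of the chain go to the ends of the alkene, C6 to C9 and S8 to C4, so a ring closes. The ring drawn on the right has five members: three carbons, one nitrogen and one sulfur. In that drawing C9 has four carbon neighbours, the two methyl groups, C6 and C4, and the formal charges on N1 and S8 are gone.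

Now for the numbers. For what comes next, energies are given in electronic energy at B3LYP-D3(BJ)/def2-SVP in the gas phase, unless something else is named, and a barrier is counted from the complex of the two partners. As for how far a bond has got, the bond orders are of Wiberg's kind, in the IAO basis and the charges are IAO charges.

C6-C9 and S8-C4 are the two bonds to watch. In the calculation, 25% into the stretch of the path in which the bonds change, the electronic energy at B3LYP-D3(BJ)/def2-SVP in the gas phase stands at 18.3 kcal/mol above the complex of the two partners; C6-C9 is 2.29 Å long (bond order 0.24), S8-C4 is 2.83 Å long (0.19). Where does the transition state lie? The transition state lies at 28% of the stretch of the path in which the bonds change. Judged by how far the bond changes have come, the transition state is early.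

How high is the climb to it? The step carries, in the calculation, a barrier in electronic energy above the complex of the two partners at B3LYP-D3(BJ)/def2-SVP in the gas phase that comes to 18.4 kcal/mol. Beside it stands a barrier in electronic energy above the complex of the two partners at ωB97M-V/def2-TZVP//B3LYP-D3(BJ)/def2-SVP in the gas phase that comes to 22.4 kcal/mol.

Do the two new bonds change together or one after the other? C6-C9 reaches half of its change at 38% of the stretch of the path in which the bonds change, and S8-C4 reaches half of its change at 48% of that stretch. Does the path stop anywhere on the way? The path has a single stage.

Then the eye goes back to C6-C9 and S8-C4. On the computed path, 100% into the stretch of the path in which the bonds change, the electronic energy at B3LYP-D3(BJ)/def2-SVP in the gas phase stands at 22.2 kcal/mol below the complex of the two partners; C6-C9 is 1.55 Å long (bond order 0.95), S8-C4 is 2.08 Å long (0.85). At 100% of that stretch the path is not yet at its end: the energy there lies 8.1 kcal/mol above the minimum at the product end of the path. The calculation gives a reaction energy in electronic energy between the minima at the two ends of the path at B3LYP-D3(BJ)/def2-SVP in the gas phase that comes to -30.3 kcal/mol. B3LYP-D3(BJ)/def2-SVP puts this step's reaction energy too high: on the same geometries ωB97M-V/def2-TZVP gives -40.4 kcal/mol.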